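Which groups sit on the reacting atoms, and which next to them? The step is drawn as `CC(=O)C1(C(C)=O)C[CH:8]([S@@:4](C)=[O:1])[CH2:9]1>>CC(=O)C1(C(C)=O)C[CH:8]=[CH:9]1.C[S:4][OH:1]`.

As drawn, from left to right, this step is a sulfoxide syn elimination.

What is the reactant? It is `CC(=O)C1(C(C)=O)C[CH:8]([S@@:4](C)=[O:1])[CH2:9]1`, a cyclobutane. One ring carbon is quaternary and bears two acetyl groups. A ring methylene links that carbon to C8.

What stands on the reacting carbons? C8 bears one hydrogen and the methylsulfinyl group, attached through S4. Besides C8, S4 carries a methyl group and the doubly bonded O1. C9 is the ring neighbour of C8 on the other side, and it closes the ring to the quaternary carbon. It is a methylene carbon with two hydrogens, one of them H9.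

Which bonds change? Two bonds break: C8-S4 and H9-C9. One bond forms, H9-O1, so the hydrogen H9 passes from carbon to the sulfinyl oxygen. In the same step, C9-C8 rises to a double bond and S4-O1 drops to a single bond.

What is new in the products? The ring of `CC(=O)C1(C(C)=O)[CH:9]=[CH:8]C1` is now a cyclobutene, and C8 and C9 each bear one hydrogen. The second product is `C[S:4][OH:1]`, in which S4 bears the methyl group and O1, and O1 bears the former H9.

Harmonic frequencies, geometries and energies all come from B3LYP-D3(BJ)/def2-SVP; an ideal gas, 1 atm, 298.15 K; both barriers are heights above the reactant at its lowest located minimum; throughout this class one molecule passes through the saddle point.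

The Gibbs free energy of activation is the electronic barrier plus the changes in zero-point energy and thermal enthalpy, plus the entropy term, which is minus the temperature times the change in entropy.

-5.1 kcal/mol: that is the correction of this step, whose barrier is 29.1 kcal/mol in electronic energy and 24.0 kcal/mol in free energy.

The entropy term alone comes to -0.8 kcal/mol: a single molecule keeps its translation and nearly all its rotation on the way to the saddle point.

Four in five of 127 counted steps of the class show a correction from -5.0 kcal/mol to -3.4 kcal/mol, median -4.1 kcal/mol; this step's correction lies under that range.

Once 4.1 kcal/mol was taken off, the electronic barrier came within the margin, 0.9 kcal/mol, of the barrier in free energy in at least four of five counted steps; estimate a further step likewise.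

What the median correction gives here, 25.0 kcal/mol, misses the computed 24.0 kcal/mol by 1.0 kcal/mol: outside the margin. The def2-SVP basis is too small for the bonds of oxidised sulfur. On the same geometries the more reliable ωB97M-V/def2-TZVP gives this step an electronic barrier of 41.0 kcal/mol.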